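Student: A paper gives two barriers for the one saddle point of this step; how far apart are they, and what margin do I keep on a further step of the same class?

Tutor: Begin with the groups that sit on the reacting atoms in `Cl[C:4]#[N+:3][O-:9].COC[C:6](C(F)F)=[O:2]>>COC[C@@:6]1(C(F)F)[O:9][N:3]=[C:4](Cl)[O:2]1`. As drawn, from left to right, this step is a 1,3-dipolar cycloaddition of a nitrile oxide to a carbonyl group. In the nitrile oxide, C4 bears a chlorine and is triple-bonded to N3. N3 carries the formal positive charge, and O9, bonded to N3, carries the formal negative charge. In the ketone, C6 is double-bonded to O2 and bears two carbon groups, a difluoromethyl group and a methoxymethyl group. Two bonds form: C4-O2 joins the carbon end of the nitrile oxide to the carbonyl oxygen, and O9-C6 joins its oxygen end to the carbonyl carbon. C4-N3 drops to a double bond, and O2-C6 drops to a single bond. The product `COC[C@@:6]1(C(F)F)[O:9][N:3]=[C:4](Cl)[O:2]1` is new in its five-membered ring, closed through O2 and O9: C6 now bears both ring oxygens and is drawn as a stereocentre, C4 bears the chlorine beside O2, and the formal charges on N3 and O9 are gone. Both barriers count from the separated molecules, at B3LYP-D3(BJ)/def2-SVP, with geometries and harmonic frequencies of that level, as ideal gases at 298.15 K and 1 atm each; in this class two molecules meet at the saddle point. The Gibbs free energy of activation is the electronic barrier plus the changes in zero-point energy and thermal enthalpy, plus the entropy term, which is minus the temperature times the change in entropy. In electronic energy the barrier is 4.1 kcal/mol, in free energy 18.6 kcal/mol: this step's correction comes to +14.5 kcal/mol. Taken alone the entropy term amounts to +14.5 kcal/mol; joining two freely moving molecules into one unit at the saddle point trades translation and rotation for vibration. The class is counted over 69 steps: their median correction is +13.7 kcal/mol, and four in five of them fall between +12.7 kcal/mol and +14.7 kcal/mol; the step told here lies inside that range. On a further step of the class add 13.7 kcal/mol to the electronic barrier and keep a margin of 1.0 kcal/mol: that held in at least four of five counted steps. Here: 4.1 kcal/mol plus 13.7 kcal/mol makes 17.8 kcal/mol, against 18.6 kcal/mol computed: 0.8 kcal/mol apart, inside the margin.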